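How far along its path does the saddle point of this step lie, and where does that place the step among others of its class?

At the reactant end of the path, where every bond is as drawn on the left, the two partners of this reaction stand apart: `C/[N+:2]([CH2-:7])=[CH:5]\C#N.C[Si](C)(C)[C:6]#[CH:1]>>C[Si](C)(C)[C:6]1=[CH:1][CH2:7][N:2](C)[C@@H:5]1C#N`.

The step drawn here, read from left to right, is a 1,3-dipolar cycloaddition of an azomethine ylide to an alkyne.

The ylide `[CH2-:7]/[N+:2](C)=[CH:5]/C#N` holds a chain of three atoms: C7, N2 and C5. N2 is the middle atom of that chain. It carries the formal positive charge, a methyl group and a double bond to C5. C7 is a methylene end with two hydrogens, and it carries the formal negative charge. C5, the other end, bears one hydrogen and a cyano group. The alkyne `[CH:1]#[C:6][Si](C)(C)C` has a triple bond between C6 and C1. C6 bears a trimethylsilyl group, and C1 bears one hydrogen.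

Read from left to right, two bonds form: C5-C6 and C7-C1. Each joins an end of the ylide to an end of the alkyne. The carbon bearing the cyano group meets the carbon bearing the trimethylsilyl group, and the methylene carbon meets the carbon bearing the hydrogen. C6-C1 drops to a double bond, and N2-C5 drops to a single bond. In the drawing, no bond breaks.

The product `C[N:2]1[CH2:7][CH:1]=[C:6]([Si](C)(C)C)[C@H:5]1C#N` holds a five-membered ring with one nitrogen and four carbons. Going round it, N2 is joined to C5, C5 to C6, C6 to C1, C1 to C7, and C7 to N2. The formal charges of the ylide are gone as drawn: N2 is a neutral ring nitrogen that keeps its methyl group, and C7 is a ring methylene. C5 bears four different groups: its hydrogen, the cyano group, N2 and C6. C6 keeps the trimethylsilyl group, and C1 keeps its hydrogen. The cyano group and the trimethylsilyl group thus sit on neighbouring ring atoms, C5 and C6.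

Energies are electronic, at B3LYP-D3(BJ)/def2-SVP in the gas phase, counted from the complex of the two partners; how far a bond has come means the share made of its change in Wiberg bond order between the path's two ends. 4.6 kcal/mol is the barrier, -55.6 kcal/mol the reaction energy. At the saddle point C5-C6 measures 2.65 Å (bond order 0.18) and C7-C1 measures 2.29 Å (bond order 0.28). 23%: so far, on the mean, the two forming bonds have come at the saddle point; over 123 steps of the class, computed alike, the median is 21%, and the middle eight tenths run from 15% to 23%: this step lies at the upper edge of that span, within a point of its end. These steps split at their median reaction energy, -67.2 kcal/mol: the more downhill half has its saddle points at a median of 19%, the other half at 22%: in this class the bonds have come less far at the saddle points of the more downhill steps; this step is of the less downhill half. Three classes, computed alike and ordered by their median reaction energies, each with that median and, behind it, the median of how far the bonds have come at its saddle points: this step's own class, 123 steps: -67.2 kcal/mol, 21%; 165 steps of the kind a hetero-Diels-Alder reaction of a heterodiene with an alkene: -29.0 kcal/mol, 35%; 210 steps of the kind an electrocyclic ring opening of a cyclobutene: -9.5 kcal/mol, 45%. Eight of ten or more of the steps of this step's class keep within 6 points of its median; allow for as much on a next step of the class; less far the more downhill that next step is.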